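On seeing `[H]/N=N/N(N)COCC`, the forecaster thought of a shift of the ethyl group from oxygen to nitrogen within a ring of four atoms. The labelled reaction is `[H]/N=N/[N:1](N)[CH2:3][O:6][CH2:2]C>>[O:6]=[CH2:3].[H]/N=N/[N:1](N)[CH2:2]C`. Read from the drawn structures, C2-N1 forms, C2-O6 breaks and C3-N1 breaks, and C3 and O6 leave as `C=O` beside `[H]/N=N/N(N)CC`.

The forecaster reasoned that N1 has its lone pair partly spread into the neighbouring nitrogen-nitrogen double bond. It reasoned that this would make N1 a weaker nucleophile toward C2 and a better leaving group from C3, and that the two effects should roughly offset. The forecaster judged the shift of a saturated carbon within a ring of four to be intrinsically costly, since the migrating carbon would have to bind partially to both oxygen and nitrogen with poor overlap. It expected the oxygen lone pair and the leaving ability of N1 to ease the cost somewhat. For the geometry, the forecaster pictured both breaking bonds as stretched to an intermediate degree. It expected C3-N1 to be the more stretched of the two, since it thought the departure of nitrogen the easier motion. The forecaster concluded that bond breaking and bond forming would be balanced and that the reaction would not be strongly downhill, so the transition state should be central.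

Now the saddle point of the calculation. Its geometry has C2-N1 at 2.26 Å and C2-O6 at 2.31 Å and C3-N1 at 1.55 Å at the transition state. For what follows, bond orders are Wiberg bond orders in the IAO basis and charges are IAO charges, at B3LYP-D3(BJ)/def2-SVP on the data set's geometries. Around the migrating carbon the calculation gives a C2-N1 bond order of 0.33 at the transition state and a C2-O6 bond order of 0.33. On the formaldehyde side of the ring it gives a C3-N1 bond order of 0.80 and a C3-O6 bond order of 1.20. For the two breaking bonds side by side: the bond order of C2-O6 at the transition state, 0.33, is smaller than that of C3-N1, 0.80. As shares of each bond's change: C2-N1 has made 34% of its change in bond order at the transition state, C2-O6 has made 65% of its change in bond order, and C3-N1 has made 15% of its change in bond order. Over the ring, on average the three forming and breaking bonds stand at 38% of their change in bond order. The charges place a charge of -0.62 e on O6 and a charge of -0.09 e on C2.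

The question of height remains, and a convention is needed for it: energies are given in electronic energy at B3LYP-D3/TZVP in the gas phase, unless something else is named, and a barrier is counted from the reactant as the data set optimised it on its own. The energies are the RGD1 data set's own, at B3LYP-D3/TZVP; the set assigned the saddle point to this reaction with a trained classifier and reports no path followed from it at a DFT level; bond orders and charges are ours, at B3LYP-D3(BJ)/def2-SVP on the data set's geometries. The calculation gives a 74.1 kcal/mol barrier in electronic energy at B3LYP-D3/TZVP in the gas phase (above the reactant as the data set optimised it on its own). Between the two sides it gives a reaction energy in electronic energy at B3LYP-D3/TZVP in the gas phase (between the molecules of the two sides, each as the data set optimised it on its own) that comes to 15.0 kcal/mol. For the way back it gives a 59.2 kcal/mol reverse barrier in electronic energy at B3LYP-D3/TZVP in the gas phase (above the separate products, each as the data set optimised it on its own).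

The verdicts can be taken item by item. On the barrier: the blind forecast of 52.0 kcal/mol for the barrier in electronic energy at B3LYP-D3/TZVP in the gas phase (above the reactant as the data set optimised it on its own) came out 22.1 kcal/mol too low. On the bond from the ethyl carbon to oxygen: the blind forecast of 1.98 Å for C2-O6 at the transition state came out 0.33 Å too short. On the bond from the methylene carbon to nitrogen: the forecast of 2.05 Å for C3-N1 came out 0.50 Å too long. On the position of the saddle point: the blind forecast that the transition state would be central does not hold: the saddle point is early.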